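I begin with what the forecaster had. It had no number from the calculation. It had the structures, the bonds that change, the level and the medium. So I start there too, with the step as drawn: `C/[N+:6]([CH2-:5])=[CH:1]/C.COC[C:3]#[CH:7]>>COC[C:3]1=[CH:7][CH2:5][N:6](C)[C@@H:1]1C`.

As drawn, from left to right, this step is a 1,3-dipolar cycloaddition of an azomethine ylide to an alkyne.

Partner A is `[CH2-:5]/[N+:6](C)=[CH:1]\C`, which bears C1, C5 and N6, and partner B is `[CH:7]#[C:3]COC`, which bears C3 and C7.

I read the drawing next. C5 is a methylene end with the formal negative charge. N6 has the formal positive charge and a methyl group. C1 is double-bonded to N6 and bears a methyl group. C3 and C7 share the triple bond. C3 bears the methoxymethyl arm, and C7 bears a hydrogen. Two bonds form: C1-C3 and C5-C7. C1-N6 drops to a single bond. C3-C7 goes from triple to double. The product has a five-membered ring of C1, C3, C7, C5 and N6.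

Now the forecaster's reasoning, step by step. The forecaster pictured partner A as a high-lying, soft dipole. The forecaster judged that the ether arm on partner B would give no large electronic acceleration. The forecaster reasoned that the height of the barrier would come mainly from the dipole itself. It guessed one figure for that barrier. The forecaster expected C5 and C7 to stand closer than C1 and C3 at the transition state. The forecaster reasoned that C5 would be the most carbanion-like end. The forecaster thought that C7 would be the easier carbon to reach, with no group on it. The forecaster thought that the methyl group on C1 and the arm on C3 would hold that other pair further apart. A smaller orbital coefficient on C3 should do the same. Both forming bonds should still be long against their final lengths. The alkyne should be bent only a little. The forecaster concluded that the transition state would lie early on the path.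

Time for the calculation. I fix the terms once. What follows is electronic energy at ωB97M-V/def2-TZVP on geometries from B3LYP-D3(BJ)/def2-SVP in the gas phase, with each barrier counted from the separated molecules, wherever nothing else is named.

I take the climb from the bound pair. The calculation gives a barrier of 4.7 kcal/mol in electronic energy above the complex of the two partners at ωB97M-V/def2-TZVP//B3LYP-D3(BJ)/def2-SVP in the gas phase. The second count of the same climb is a barrier of -0.5 kcal/mol in electronic energy above the separated molecules at ωB97M-V/def2-TZVP//B3LYP-D3(BJ)/def2-SVP in the gas phase. The blind forecast of 12.0 kcal/mol for the barrier in electronic energy above the separated molecules at ωB97M-V/def2-TZVP//B3LYP-D3(BJ)/def2-SVP in the gas phase came out 12.5 kcal/mol too high.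

The minus sign means that the saddle point lies below the separated molecules, which first bind to a complex 5.2 kcal/mol below them.

Now the whole step. Between the two sides of the drawing lies a reaction energy of -86.1 kcal/mol in electronic energy between the separate, relaxed molecules of the two sides at ωB97M-V/def2-TZVP//B3LYP-D3(BJ)/def2-SVP in the gas phase.

Distortion comes next. The electronic distortion energy of partner A at B3LYP-D3(BJ)/def2-SVP in the gas phase, 5.9 kcal/mol, and that of partner B, 5.9 kcal/mol, are about the same. Against that cost I set an electronic interaction energy of -14.8 kcal/mol between the two distorted partners at the transition state at B3LYP-D3(BJ)/def2-SVP in the gas phase.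

Then the orbitals. I write down the HOMO of partner A at -4.1 eV at B3LYP-D3(BJ)/def2-SVP and the LUMO of partner A at 0.2 eV at B3LYP-D3(BJ)/def2-SVP. Beside them go the HOMO of partner B at -7.4 eV at B3LYP-D3(BJ)/def2-SVP and the LUMO of partner B at 0.6 eV at B3LYP-D3(BJ)/def2-SVP. Which pairing lies closer? The gap from the HOMO of partner B to the LUMO of partner A at B3LYP-D3(BJ)/def2-SVP, 7.5 eV, is larger than the gap from the HOMO of partner A to the LUMO of partner B at B3LYP-D3(BJ)/def2-SVP, 4.6 eV.

Now the geometry. I start with C1-C3. The optimised transition state has C1-C3 at 2.52 Å at the transition state. The forecast of 2.40 Å for C1-C3 came out 0.12 Å too short, which counts as a hit.

On to the other forming bond, where the calculation has C5-C7 at 2.47 Å. The forecast of 2.25 Å for C5-C7 came out 0.22 Å too short.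

I want a scale for those lengths. The path ends with C1-C3 at 1.52 Å at the product end of the path and C5-C7 at 1.50 Å.

Lengths are one ruler. Bond orders are another, and charges go with them. By bond order is meant the Wiberg bond order in the IAO basis, by charge the IAO charge, at B3LYP-D3(BJ)/def2-SVP.

I check the charge between the partners. Partner A has given up 0.16 e of charge at the transition state, and partner B has taken up 0.16 e of charge at the transition state.

What of the course of the path? Along the path the bonds change in one stage.

I look at the forming bonds once more, by the second ruler. The calculation finds C1-C3 with a bond order of 0.19 at the transition state and C5-C7 with a bond order of 0.23. The bonds of the starting framework show C1-N6 with a bond order of 1.33, C3-C7 with a bond order of 2.62 and C5-N6 with a bond order of 1.33.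

How far have the new bonds come? C1-C3 has covered 17% of the way to its product bond order, and C5-C7 has covered 20% of the way to its product bond order. At the transition state, C5-C7 and C1-C3 are about equally far along, with a synchronicity of 0.92 at the transition state. On average the two forming bonds stand at 19% of their change in bond order at the transition state.

The blind forecast that the transition state would be early holds: this is an early transition state.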